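The bonds to be made and broken are read by their atom labels from this drawing: `C/[N+:2]([CH2-:5])=[CH:7]/C.CCC[C:3]#[C:8]C>>CCC[C:3]1=[C:8](C)[C@H:7](C)[N:2](C)[CH2:5]1`. As drawn, from left to right, this step is a 1,3-dipolar cycloaddition of an azomethine ylide to an alkyne. Two bonds form, C7-C8 and C5-C3. The double bond C7-N2 drops to a single bond, and the triple bond C8-C3 drops to a double bond. The ylide `[CH2-:5]/[N+:2](C)=[CH:7]\C` is a chain of three atoms, with N2 in the middle, carrying a methyl group and a formal positive charge. At one end of that chain stands C5, a methylene end with a formal negative charge; at the other stands C7, which carries one hydrogen and one methyl group. In the alkyne `C[C:8]#[C:3]CCC`, C3 carries a propyl group and C8 a methyl group. The product `CCC[C:3]1=[C:8](C)[C@H:7](C)[N:2](C)[CH2:5]1` is a ring of five atoms, in the order N2, C5, C3, C8, C7. It has no formal charges, and C7 is a stereocentre, bearing its hydrogen and its methyl group between N2 and C8. Nothing was optimised in a solvent model: the gas-phase geometries are kept, and the energy in such a model is computed on them as they are; the zero of every barrier is the separated molecules; the level is B3LYP-D3(BJ)/def2-SVP throughout, and the kind of energy is electronic. This step's barrier is 2.0 kcal/mol in the gas phase and 3.5 kcal/mol in a conductor-like polarizable continuum model of toluene, a shift of +1.5 kcal/mol with the change of medium. Taking the 208 counted steps of the class together, a median shift of +1.5 kcal/mol is found, and a span of +1.0 kcal/mol to +1.8 kcal/mol for eight of ten; this step does not belong to those counted and lies within that span. If a further step of this class is in question, the barrier in the conductor-like model of toluene is estimated as the one in the gas phase plus 1.5 kcal/mol; the margin that goes with the estimate is 0.5 kcal/mol, the span's greatest distance from the median; no error of a continuum model is in that margin, only the spread of the shift. Put to this step, the rule gives 2.0 kcal/mol plus 1.5 kcal/mol, or 3.5 kcal/mol: to the tenth the barrier computed in the conductor-like model of toluene; without the 1.5 kcal/mol of the rule the gap is 1.5 kcal/mol.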